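A: We begin at the reactant end of the path, with the ring closed and every bond as drawn. The step is `N#CC[C@H:8]1[CH:3]=[CH:4][CH2:7][O:5][S@@:9]1=O>>N#CC/[CH:8]=[CH:3]/[CH:4]=[CH2:7].O=[S:9]=[O:5]`.

B: Take me round the ring.

A: It has six atoms: C8, C3, C4, C7, O5 and S9. S9 is bonded to C8 and O5 and carries an exocyclic oxygen. C8 carries the cyanomethyl group, C3 and C4 share the ring's double bond, and C7 is a methylene between C4 and O5. C8 and S9 are both drawn as stereocentres.

B: And the products?

A: The four ring carbons end up in the chain of `[CH2:7]=[CH:4]/[CH:3]=[CH:8]/CC#N`, with the cyanomethyl group still on C8. S9 ends up with its two oxygens in `O=S=O`.

B: Which bonds have to change for that?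

A: Two bonds break, C8-S9 and C7-O5. C8-C3 rises to a double bond, C4-C7 rises to a double bond, and C3-C4 drops to a single bond. O5-S9 gains double-bond character. As drawn, from left to right, this step is a retro-hetero-Diels-Alder loss of sulfur dioxide from a sultine to a diene.

B: Where does the transition state lie?

A: The transition state comes at 40% of the stretch of the path in which the bonds change. As a convention, energies are given in electronic energy at B3LYP-D3(BJ)/def2-SVP in the gas phase, unless something else is named, and a barrier is counted from the minimum at the reactant end of the path. Likewise, bond orders are Wiberg bond orders in the IAO basis.

B: What do C8-S9 and C7-O5 look like at that point?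

A: 40% into the stretch of the path in which the bonds change, the electronic energy at B3LYP-D3(BJ)/def2-SVP in the gas phase stands at 16.7 kcal/mol above the minimum at the reactant end of the path; C8-S9 is 2.34 Å long (bond order 0.38), C7-O5 is 1.93 Å long (0.43).

B: How high is the barrier there?

A: The climb comes out as a 16.7 kcal/mol barrier in electronic energy above the minimum at the reactant end of the path at B3LYP-D3(BJ)/def2-SVP in the gas phase. Right beside it stands a 22.6 kcal/mol barrier in electronic energy above the minimum at the reactant end of the path at ωB97M-V/def2-TZVP//B3LYP-D3(BJ)/def2-SVP in the gas phase.

B: Do C8-S9 and C7-O5 change one after the other, or together?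

A: Along the path C7-O5 and C8-S9 change together. At the transition state, C7-O5 and C8-S9 are about equally far along. The path has a single stage.

B: How far have the bond changes come at the transition state?

A: Judged by how far the bond changes have come at the transition state, 53% on average (under 40% early, over 60% late), the transition state is central; the per cent of the stretch says where it lies on the way, which is another measure.

B: Now C8 and C7 on the way to the products: what stands at the two breaking bonds there?

A: 97% into the stretch of the path in which the bonds change, the electronic energy at B3LYP-D3(BJ)/def2-SVP in the gas phase stands at 6.4 kcal/mol above the minimum at the reactant end of the path; C8-S9 is 2.74 Å long (bond order 0.09), C7-O5 is 2.67 Å long (0.04). The point at 97% of that stretch is not the path's end: its energy stands 3.1 kcal/mol above the minimum at the product end of the path. The step has a reaction energy in electronic energy between the minima at the two ends of the path at B3LYP-D3(BJ)/def2-SVP in the gas phase that comes to 3.3 kcal/mol. The def2-SVP basis is too small for the bonds of oxidised sulfur. On the same geometries the more reliable ωB97M-V/def2-TZVP gives this step a reaction energy of +0.9 kcal/mol.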